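`C[C:2](=[O:1])[C:7](CC#N)=[C:10]=[O:8].C[C:5](C(F)(F)F)=[O:3]>>C[C:2]1=[C:7](CC#N)[C:10](=[O:8])[O:3][C@@:5](C)(C(F)(F)F)[O:1]1`

`C[C:2](=[O:1])[C:7](c1ccccn1)=[C:10]=[O:8].C[C:5](C(F)(F)F)=[O:3]>>C[C:2]1=[C:7](c2ccccn2)[C:10](=[O:8])[O:3][C@:5](C)(C(F)(F)F)[O:1]1`

Taken from left to right as drawn, the one reaction is a [4+2] cycloaddition of an alpha-oxoketene with a carbonyl compound to a 1,3-dioxin-4-one and so is the other.

One group separates the two drawings: the cyanomethyl member carries a cyanomethyl group on C7, and the 2-pyridyl member carries a 2-pyridyl ring there, joined through the ring carbon next to the ring nitrogen. On the left-hand side of each reaction stand two molecules. One is the alpha-oxoketene, in which C7 is bonded to the carbonyl carbon C2, with its oxygen O1, and by a double bond to the ketene carbon C10, with its oxygen O8. The other, common to both members, is a ketone whose carbonyl carbon C5 bears a methyl group and a trifluoromethyl group and whose oxygen is O3. On the right-hand side of each reaction stands one molecule, a six-membered ring running O1, C2, C7, C10, O3, C5 and back to O1. That ring has two bonds that the left-hand side lacks: O1-C5 forms and C10-O3 forms. No link between two atoms is gone; the losses are in double bonds. O1-C2 drops to a single bond, C7-C10 drops to a single bond, and C5-O3 drops to a single bond. C2-C7 rises to a double bond. The changed group stands directly on C7 on both sides of each reaction, and C7 is an atom whose bonds change: its double bond is to C10 on the left-hand side and to C2 on the right-hand side.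

The four reaction energies are electronic energies, computed at B3LYP-D3(BJ)/def2-SVP; the structures of reactants and products were optimised once, in the gas phase, and both media use them; lower means further towards the negative; at 1.0 kcal/mol or less apart, two reaction energies are too close to call; a reaction energy is, for both members, the difference between the separate, relaxed molecules of the two sides, left-hand side subtracted from right-hand side. The cyanomethyl member's reaction energy in the gas phase amounts to -34.9 kcal/mol, the 2-pyridyl member's to -30.8 kcal/mol; the two differ by 4.1 kcal/mol, with the cyanomethyl member the lower. The cyanomethyl member has a reaction energy of -32.2 kcal/mol in a conductor-like polarizable continuum model of acetonitrile, the 2-pyridyl member one of -28.4 kcal/mol: the cyanomethyl member is lower in reaction energy by 3.8 kcal/mol. Run the 2-pyridyl member's reaction forwards and the cyanomethyl member's backwards, on paper: the energy of that exchange is the 2-pyridyl member's reaction energy less the cyanomethyl member's. On going from the gas phase to the conductor-like model of acetonitrile the reaction energy of the cyanomethyl member shifts by +2.7 kcal/mol, the one of the 2-pyridyl member by +2.4 kcal/mol; the difference reads +4.1 kcal/mol in the gas phase and +3.8 kcal/mol in the conductor-like model of acetonitrile and so changes by 0.3 kcal/mol. The count for this class covers 824 pairs built from 468 reactions: signs aside, the median is 1.7 kcal/mol for a reaction energy's shift and 0.5 kcal/mol for a difference's change, and 1.1 kcal/mol bounds the change in eight pairs out of ten; ranking is possible in the gas phase for 551 pairs: in the conductor-like model of acetonitrile the ranking comes out the same in 502, opposite in 1, too close to call in 48; this pair is part of that count. Given a further pair from this class, no correction is applied: the difference in the gas phase is taken over in the conductor-like model of acetonitrile, and eight times out of ten that misses by 1.1 kcal/mol or less; of the 551 ranked pairs the ranking survives in 502; single reaction energies are shifted at least twice as much, 1.7 kcal/mol against 0.5 kcal/mol in the median; the counts compare one setting with the other and give no verdict on the continuum model. This pair: a change of 0.3 kcal/mol in the difference, within the 1.1 kcal/mol that covers eight pairs in ten; the cyanomethyl member stays the lower member, in the gas phase and in the conductor-like model of acetonitrile.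

How often such an estimate holds was counted on some computed cases of the class; for further cases it may hold less often.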